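Start with what hangs on the reacting atoms in the drawing: `C/[N:2]=[N+:5](\C)[N-:6]C(=O)C(F)(F)F.COC(=O)[CH:8]=[CH2:4]>>COC(=O)[C@H:8]1[N:2](C)[N:5](C)[N:6](C(=O)C(F)(F)F)[CH2:4]1`. The step drawn here, read from left to right, is a 1,3-dipolar cycloaddition of an azimine to an alkene.

The azimine is a chain of three nitrogens. N2 at one end carries a methyl group and is drawn with a double bond to N5. N5 in the middle carries a second methyl group and the formal plus charge. N6 at the other end carries the formal minus charge and is bonded to the carbonyl carbon of a trifluoroacetyl group, whose three fluorines sit on the carbon next to that carbonyl. The alkene is methyl acrylate. Its C8 carries one hydrogen and the methyl ester group, attached through the ester carbonyl carbon, and C4 is a plain methylene end with two hydrogens. The two ends of the nitrogen chain differ, and the two ends of the alkene differ as well. The pairing as drawn joins the methyl-bearing N2 to the ester-bearing C8, and the trifluoroacetyl-bearing N6 to the methylene end C4. Two bonds form, N2-C8 and N6-C4, and no bond breaks as drawn. N2-N5 drops to a single bond, and C8-C4 drops to a single bond. The product is a saturated ring of five atoms, three nitrogens in a row and two carbons, with the formal charges gone and every substituent still on its atom. The transition state is exo, with the ester carbonyl group s-trans to the reacting C8-C4 double bond, and at the saddle point the reacting atoms form a ring of five atoms.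

Geometries from B3LYP-D3(BJ)/def2-SVP; on them electronic energies in the gas phase, barriers from the complex of the two partners. A complex of the two molecules lies 11.9 kcal/mol below them at B3LYP-D3(BJ)/def2-SVP, and the saddle point 1.4 kcal/mol below them: counted from the separated molecules the barrier would be negative, so the barriers here count from the complex. One caution: in a basis of this size each partner borrows the other's basis functions once the two are close, which lowers the complex and the transition state by a few kcal/mol against the separated molecules (basis-set superposition). The barrier of this step: 10.5 kcal/mol at B3LYP-D3(BJ)/def2-SVP; 13.5 kcal/mol at B3LYP-D3(BJ)/def2-TZVP; the move, +3.0 kcal/mol. That move has a median of +2.9 kcal/mol in its class (186 steps computed alike) and runs from +2.0 kcal/mol to +3.9 kcal/mol in eight of ten: this step lies inside that span. What to allow for on a next step of this class computed alike: 1.0 kcal/mol around the barrier at B3LYP-D3(BJ)/def2-SVP with the class's median added, as in eight of ten or more of these steps. On this step itself 10.5 kcal/mol with the median added gives 13.4 kcal/mol, 0.1 kcal/mol from the 13.5 kcal/mol at B3LYP-D3(BJ)/def2-TZVP: within that allowance; without the median added the miss is 3.0 kcal/mol; this step is one of the 186 steps counted.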